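`C1OC[CH2:7][CH2:1][O:4]1`

What sits at the reacting atoms? C1 and C7 are neighbouring methylene carbons of a ring, and C1 also bears the ring oxygen O4: `C1OC[CH2:7][CH2:1][O:4]1>>C(OC[CH3:7])[O+:4]=[CH-:1]`. The steps of one class all share one pattern of changing bonds between the same elements; in this step a carbon-hydrogen bond forms, a carbon-carbon bond breaks, a carbon-hydrogen bond breaks and a carbon-oxygen single bond becomes a double bond; the members are steps that start from one molecule, taken from two public data sets and computed anew. Of a structure only the changing bonds, and which of them have an atom in common, decide on membership; 10 non-hydrogen atoms is the largest member's size.

What is the reactant? It is a saturated ring of six atoms, four carbons and two oxygens. O4 and the second oxygen share one methylene carbon between them. From O4 the ring runs on through C1, C7 and one further methylene carbon to the second oxygen.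

Which bonds change between the named atoms? H1 passes from C1 to C7: C1-H1 breaks and C7-H1 forms. C7-C1 breaks, and the ring opens. C1-O4 rises to a double bond. At the saddle point C7, C1 and H1 form a ring of three atoms, and O4 lies outside it.

What is new in the product? It is an open chain. C7 now bears three hydrogens at the end of an ethoxy group. O4 carries a formal positive charge, and C1, left with one hydrogen, carries a formal negative charge.

In this class one molecule passes through the saddle point; level, geometries and harmonic frequencies: B3LYP-D3(BJ)/def2-SVP, gas phase; both barriers count from the minimum at the reactant end of the path. Vibrations keep half a quantum each even at absolute zero: the zero-point energy; its change on the way to the saddle point goes into the barrier. This step has an electronic barrier of 86.9 kcal/mol; with zero-point energy it stands at 82.0 kcal/mol: a correction of -4.9 kcal/mol. Over 199 counted steps of the class: a median correction of -4.3 kcal/mol, -5.3 kcal/mol to -3.2 kcal/mol for four in five; this step's correction lies inside that range. Taking 4.3 kcal/mol off the electronic barrier of each of these steps gave the one with zero-point energy to within 1.1 kcal/mol in at least four cases in five: the margin to keep. Applied here the rule yields 82.6 kcal/mol, the calculation 82.0 kcal/mol; that leaves 0.6 kcal/mol, which is inside the margin.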